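Start with the groups that sit on or next to the reacting atoms in `CC[CH:1]=[N+:7]=[N-:2].CCN(C)[C:6]#[N:8]>>CCN(C)[C:6]1=[N:8][N:2]=[N:7][C@@H:1]1CC`. The step drawn here, read from left to right, is a 1,3-dipolar cycloaddition of a diazo compound to a nitrile.

What do you see in `CC[CH:1]=[N+:7]=[N-:2]`? C1 carries one hydrogen and an ethyl group, and it is joined by a double bond to N7. N7 bears the formal plus charge and is joined by a double bond to N2. N2 is the end atom of the chain and bears the formal minus charge. Nothing else sits on N2.

And the partner, `CCN(C)[C:6]#[N:8]`? Here C6 is joined by a triple bond to N8, the end atom of the cyano group. Besides N8, C6 bears a nitrogen, and that nitrogen carries a methyl group and an ethyl group. Neither C6 nor N8 has a hydrogen on it.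

Which atoms meet? Read the labels across the arrow. C1 of the diazo compound is bonded to C6 of the nitrile: C1-C6 forms. N2 is bonded to N8: N2-N8 forms. Two bonds form, and each joins one molecule to the other.

What becomes of the bonds already there? C1-N7 drops to a single bond. C6-N8, drawn triple on the left, is drawn double on the right. N7-N2 is drawn as a double bond on both sides of the arrow. No bond breaks as drawn.

What stands on the right, `CC[C@H:1]1[N:7]=[N:2][N:8]=[C:6]1N(C)CC`, is a ring closed through C1, C6, N8, N2 and N7. No formal charge is drawn on N7 or N2. C1 is now a stereocentre with its ethyl group and its hydrogen, and C6 bears the nitrogen with its methyl and ethyl groups.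

In this class two molecules meet at the saddle point; level, geometries and harmonic frequencies: B3LYP-D3(BJ)/def2-SVP, gas phase; both barriers count from the separated molecules. Zero-point energy is what a molecule's vibrations keep at absolute zero; a barrier takes in its change from starting point to saddle point. This reaction's barrier: 15.8 kcal/mol in electronic energy, 17.2 kcal/mol with zero-point energy; the correction is +1.4 kcal/mol. Four in five of 47 counted reactions of the class show a correction from +0.9 kcal/mol to +1.8 kcal/mol, median +1.4 kcal/mol. Among these reactions a correction of +1.4 kcal/mol brought the electronic barrier to the one with zero-point energy, within a margin of 0.5 kcal/mol, in at least four cases in five. 15.8 kcal/mol plus 1.4 kcal/mol makes 17.2 kcal/mol; computed: 17.2 kcal/mol; the gap, 0.0 kcal/mol, lies inside the margin.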